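Drawn with its labels, the reaction is `C[CH:5]([CH:1]=O)[C:4](=O)[CH2:6]N>>C[CH:5]=[C:4]=O.N[CH2:6][CH:1]=O`. In this step a carbon-carbon bond forms, two carbon-carbon bonds break and a carbon-carbon single bond becomes a double bond; the steps of its class, steps that start from one molecule, taken from two public data sets and computed anew, all share this pattern of bonds between the same elements. In the steps of one class the same bonds change and the same ones share an atom; the members have at most 10 non-hydrogen atoms.

The bond to be made is C6-C1, the bonds to be broken are C5-C1 and C6-C4, and C5-C4 rises to a double bond. The reactant is one open-chain molecule, an aldehyde and a ketone in the same chain of four carbons, and the four chain carbons are the reacting atoms. C1 is the aldehyde carbon, with one hydrogen and a doubly bonded oxygen. C5 bears a methyl group and one hydrogen and stands between C1 and the ketone carbon C4. C4 bears a doubly bonded oxygen and is joined to C6 on its other side. C6 is a methylene carbon that bears the amino group. At the transition state the four reacting atoms form a ring of four atoms, closed by the new link between the two ends of the chain. Two molecules result from the one. In the first, a ketene, C5 and C4 share a double bond, and C4 has two neighbours, C5 and its oxygen. In the second, aminoacetaldehyde, the aldehyde carbon C1 now stands on C6.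

The two barriers are taken from the minimum at the reactant end of the path; one level serves throughout, B3LYP-D3(BJ)/def2-SVP in the gas phase, for geometries and harmonic frequencies too; in this class one molecule passes through the saddle point. Vibrations keep half a quantum each even at absolute zero: the zero-point energy; its change on the way to the saddle point goes into the barrier. For this step the calculation gives 81.9 kcal/mol in electronic energy and 78.7 kcal/mol with zero-point energy: its correction is -3.2 kcal/mol. In the 406 steps counted for this class the median correction is -2.8 kcal/mol, four in five from -3.8 kcal/mol to -2.0 kcal/mol; this step's correction lies inside that range. An estimate for a further step of the class: its electronic barrier with 2.8 kcal/mol taken off, give or take 1.0 kcal/mol; at least four counted steps in five bear that out. Here: 81.9 kcal/mol less 2.8 kcal/mol leaves 79.1 kcal/mol, against 78.7 kcal/mol computed: 0.4 kcal/mol apart, inside the margin.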